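Student: In the step `C1O[C-:1]1[NH+:6]=[CH2:4].O[CH3:3]>>O[CH2:3][CH2:4][NH:6][CH:1]1CO1`, what happens to the bonds on the way from the two molecules to the single product, and how high is the climb?

Tutor: Let us start with the bonds that have to be made and broken. C1-H3 forms. C3-C4 forms. C3-H3 breaks. The drawing tells us the rest. One reactant is `C1O[C-:1]1[NH+:6]=[CH2:4]`, in which C1 is a ring carbon of a three-membered ring with one oxygen and carries a formal negative charge; C1 is bonded to N6, which carries a formal positive charge and is drawn with a double bond to the methylene carbon C4. The other reactant is `O[CH3:3]`, whose carbon C3 holds the hydrogen H3. In the product `O[CH2:3][CH2:4][NH:6][CH:1]1CO1` the former H3 sits on C1, the carbon C3 is bonded to C4, and the formal charges are gone. C4-N6 drops to a single bond. The three-membered ring is still there in the product, and so is the hydroxyl group on C3.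

Count the atoms that take part: C1, N6, C4, C3 and H3. They close a ring of five atoms at the transition state.

That leaves several things open. Where on the path does the transition state lie? How do the handing over of H3 and the breaking of its old bond stand to each other at that place? Does the path have one stage or several? How high is the barrier?

Two conventions are needed: by bond order is meant the Wiberg bond order in the IAO basis, by charge the IAO charge, and energies are given in electronic energy at B3LYP-D3(BJ)/def2-SVP in the gas phase, unless something else is named, and a barrier is counted from the complex of the two partners.

On the shape of the path, the path has a single stage. As for the summit, the transition state lies at 35% of the stretch of the path in which the bonds change, and judged by how far the bond changes have come, the transition state is central. Look at H3 there, held between its old carbon and its new one: at the transition state, C3-H3 and C1-H3 are about equally far along. The summit itself shows where every atom stands, for at 35% of the stretch of the path in which the bonds change the electronic energy at B3LYP-D3(BJ)/def2-SVP in the gas phase is 32.6 kcal/mol above the complex of the two partners, with C1-H3 at 1.41 Å (bond order 0.45), C3-C4 at 2.55 Å (0.30), C3-H3 at 1.40 Å (0.48). For the height of the climb the calculation gives a 32.6 kcal/mol barrier in electronic energy above the complex of the two partners at B3LYP-D3(BJ)/def2-SVP in the gas phase. With the same geometries it gives a 30.1 kcal/mol barrier in electronic energy above the complex of the two partners at ωB97M-V/def2-TZVP//B3LYP-D3(BJ)/def2-SVP in the gas phase.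

Now walk past the summit and keep an eye on two things: on which carbon H3 sits, and what distance still separates C3 from C4. The calculation finds that at 49% of the stretch of the path in which the bonds change the electronic energy at B3LYP-D3(BJ)/def2-SVP in the gas phase is 21.9 kcal/mol above the complex of the two partners, with C1-H3 at 1.12 Å (bond order 0.80), C3-C4 at 2.50 Å (0.59), C3-H3 at 1.80 Å (0.12).

What remains to look at is the carbon-carbon distance at the end of the stretch, and the energy there. The calculation finds that at 100% of that stretch the energy is -22.9 kcal/mol, with C1-H3 at 1.09 Å (bond order 0.90), C3-C4 at 1.91 Å (0.87), C3-H3 at 2.10 Å (0.01).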